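Let me look at what hangs on the reacting carbons. The diene `C/[CH:2]=[CH:3]/[CH:8]=[CH:7]/Cl` carries a methyl group on C2 and a chlorine on C7, with C3 and C8 between them. The other molecule, `O=C/[CH:1]=[CH:4]/Cl`, carries an aldehyde group on C1 and a chlorine on C4. C1 and C4 are the two carbons of its double bond.

I see two ways to join these carbons. Either C2 takes C1 and C7 takes C4, or C2 takes C4 and C7 takes C1. Each way, two new bonds form and a ring of six carbons closes. C3-C8 rises to a double bond. C2-C3 and C8-C7 each drop to a single bond, and the bond between C1 and C4 drops to a single bond as well.

Each pairing goes by two names, endo and exo, and that makes four paths. In all four the reacting atoms form a ring of six atoms, and the diene is s-cis. Path 3 joins C2-C4 and C7-C1 by the endo name and gives `C[C@H:2]1[CH:3]=[CH:8][C@@H:7](Cl)[C@@H:1](C=O)[C@@H:4]1Cl`. Path 2 joins C2-C1 and C7-C4 by the exo name and gives `C[C@@H:2]1[CH:3]=[CH:8][C@H:7](Cl)[C@H:4](Cl)[C@H:1]1C=O`. Path 1 makes those same two bonds by the endo name and gives `C[C@H:2]1[CH:3]=[CH:8][C@@H:7](Cl)[C@H:4](Cl)[C@H:1]1C=O`. Path 4 returns to C2-C4 and C7-C1 by the exo name and gives `C[C@H]1C=C[C@@H](Cl)[C@H](C=O)[C@H]1Cl`.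

How high is each barrier? Does one pairing stand apart from the other? Within a pairing, does endo differ from exo?

Now I walk each path to its transition state. What follows is electronic energy at ωB97M-V/def2-TZVP on geometries from B3LYP-D3(BJ)/def2-SVP in the gas phase wherever nothing else is named, with each barrier counted from the separated molecules. Bond orders are Wiberg bond orders in the IAO basis and charges are IAO charges, at B3LYP-D3(BJ)/def2-SVP.

I take path 3. How far have its two new bonds come? C2-C4 has covered 45% of the way to its product bond order at the transition state of path 3, and C7-C1 has covered 26% of the way to its product bond order. In the calculation, this transition state has a 17.0 kcal/mol barrier in electronic energy above the separated molecules at ωB97M-V/def2-TZVP//B3LYP-D3(BJ)/def2-SVP in the gas phase on path 3. Its product comes with a reaction energy on path 3 of -45.2 kcal/mol in electronic energy between the separate, relaxed molecules of the two sides at ωB97M-V/def2-TZVP//B3LYP-D3(BJ)/def2-SVP in the gas phase.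

Then path 2. C2-C1 has covered 29% of the way to its product bond order at the transition state of path 2, and C7-C4 has covered 45% of the way to its product bond order. The computed saddle point has an 18.2 kcal/mol barrier in electronic energy above the separated molecules at ωB97M-V/def2-TZVP//B3LYP-D3(BJ)/def2-SVP in the gas phase on path 2. Its product comes with a reaction energy on path 2 of -43.7 kcal/mol in electronic energy between the separate, relaxed molecules of the two sides at ωB97M-V/def2-TZVP//B3LYP-D3(BJ)/def2-SVP in the gas phase.

Path 1 makes the same two bonds. C2-C1 has covered 28% of the way to its product bond order at the transition state of path 1, and C7-C4 has covered 44% of the way to its product bond order. This transition state has a 17.8 kcal/mol barrier in electronic energy above the separated molecules at ωB97M-V/def2-TZVP//B3LYP-D3(BJ)/def2-SVP in the gas phase on path 1. Its product comes with a reaction energy on path 1 of -42.7 kcal/mol in electronic energy between the separate, relaxed molecules of the two sides at ωB97M-V/def2-TZVP//B3LYP-D3(BJ)/def2-SVP in the gas phase.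

Path 4 remains. C2-C4 has covered 44% of the way to its product bond order at the transition state of path 4, and C7-C1 has covered 27% of the way to its product bond order. Its saddle point has a 17.8 kcal/mol barrier in electronic energy above the separated molecules at ωB97M-V/def2-TZVP//B3LYP-D3(BJ)/def2-SVP in the gas phase on path 4. Its product comes with a reaction energy on path 4 of -43.9 kcal/mol in electronic energy between the separate, relaxed molecules of the two sides at ωB97M-V/def2-TZVP//B3LYP-D3(BJ)/def2-SVP in the gas phase.

Now I set the paths side by side. Path 3 and path 1 are both endo and differ in the pairing. The barrier in electronic energy above the separated molecules at ωB97M-V/def2-TZVP//B3LYP-D3(BJ)/def2-SVP in the gas phase of path 3 and that of path 1 lie 0.8 kcal/mol apart, which counts as about the same. Path 3 and path 1 lie too close to name a winner.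

Next I put path 2 beside path 3, two paths that differ in pairing and in name. Going from path 2 to path 3 lowers the barrier in electronic energy above the separated molecules at ωB97M-V/def2-TZVP//B3LYP-D3(BJ)/def2-SVP in the gas phase by 1.2 kcal/mol, from 18.2 kcal/mol to 17.0 kcal/mol. Across all four, the calculation shows a range of 1.2 kcal/mol between the lowest and the highest value of the barrier in electronic energy above the separated molecules at ωB97M-V/def2-TZVP//B3LYP-D3(BJ)/def2-SVP in the gas phase in the series.

Within one pairing, how does endo stand against exo? For the pairing of C2 with C1, the barrier in electronic energy above the separated molecules at ωB97M-V/def2-TZVP//B3LYP-D3(BJ)/def2-SVP in the gas phase on path 2, 18.2 kcal/mol, and that on path 1, 17.8 kcal/mol, are about the same. For the pairing of C2 with C4, the barrier in electronic energy above the separated molecules at ωB97M-V/def2-TZVP//B3LYP-D3(BJ)/def2-SVP in the gas phase on path 3, 17.0 kcal/mol, and that on path 4, 17.8 kcal/mol, are about the same.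

Where do the transition states stand along the way? The transition state is early in all four paths.

Does the same new bond come further in the endo and exo forms of a pairing? At the transition state of path 3, C2-C4 is further along than C7-C1, and at the transition state of path 4, C2-C4 is further along than C7-C1. C7-C4 is further along than C2-C1 at the transition state of path 2, and at the transition state of path 1, C2-C1 is less advanced than C7-C4.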